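How high is the barrier for this step, and how far apart are the two reacting carbons at its top? Drawn out: `n1cccc2c(-c3c[c:4](NC4CCCCC4)[cH:5]c([nH]3)=O)c[nH]c12.[CH3:3]>>c12[nH]cc(C3=C[C:4](NC4CCCCC4)[C@H:5](C(=O)N3)[CH3:3])c2cccn1`. In kind, the step is an attack of a small carbon radical on a ring carbon of a six-membered aromatic ring.

Reading the structures: the ring holds the carbonyl carbon, a nitrogen carrying hydrogen, the carbon bearing the fused bicyclic substituent, an unsubstituted ring carbon, C4 and C5. C4 carries the cyclohexylamino group. C5 is bonded to C4 and to the carbonyl carbon, and it bears one hydrogen on both sides of the arrow. C3 is the carbon of the methyl radical. As drawn, one bond forms, C5-C3, and none breaks. In the product, C5 carries the methyl group and its hydrogen, C4 is drawn as the radical centre, and C5-C4 turns into a single bond.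

Two questions are open. How close are C3 and C5 at the transition state? And how much of the change in C5-C4 shows up there?

The forming bond shows C5-C3 measuring 2.28 Å in the transition structure, next to a C5-C3 distance of 1.54 Å at the product end. The ring bond shows C5-C4 at 1.38 Å at the reactant end, then a C5-C4 distance of 1.39 Å in the transition structure, then a C5-C4 distance of 1.50 Å at the product end of the path.

For the energies, counting starts at the isolated molecules, with gas-phase free energy (low modes after Grimme, 298 K, 1 atm). Energies and coordinates were taken from a neural network potential, OrbMol v2.

Bonding C3 to C5 means clearing a 14.9 kcal/mol barrier. The step carries a -17.5 kcal/mol reaction energy between the separated, relaxed molecules of the two sides. The path was followed from a single starting conformer. The potential was fitted to ωB97M-V in def2-TZVPD. A shift fitted to DFT on steps of this kind raised the energy of the separated reactants by four tenths of a kcal/mol.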